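Let us begin at the board with what sits around the reacting atoms in `C1C(Oc2ccc(/[CH:4]=[CH:6]/[C:8](C)=O)cc2)CCC1.OCC[S-:7]>>[C:8](/[O-])(=[CH:6]/[C@H:4](c1ccc(OC2CCCC2)cc1)[S:7]CCO)C`. C4 carries one hydrogen and a benzene ring whose para position bears a cyclopentyloxy group. C6 carries one hydrogen and stands between C4 and the carbonyl carbon C8, and C8 carries a methyl group. S7 bears the formal negative charge and a two-carbon chain that ends in a hydroxyl group. The drawing shows a conjugate addition of a thiolate to an unsaturated carbonyl compound. Between the two drawn sides, C4-S7 forms, C6-C4 and the carbonyl bond from C8 to oxygen each fall to a single bond, and C8-C6 becomes a double bond. In the product the formal negative charge stands on the oxygen of C8.

What would we make of this from the structures? The forecaster was given the structures, the changing bonds, the method and what was asked, but no number. The forecaster reasoned that ion-dipole attraction should hold the two partners together, and that a barrier should remain. The forecaster argued that the aryl ring on C4 should lose its conjugation with the double bond. It thought the para alkoxy group should make C4 less electrophilic. It reasoned that the polarisability of sulfur should keep the intrinsic barrier low. From these points the forecaster guessed a value for the barrier. The forecaster pictured polarisable bonding at C4-S7 in the transition state, and it guessed a value for that length too. Behind the energies and structures stands OrbMol v2, which is a neural network potential. The potential imitates ωB97M-V with def2-TZVPD. Geometries and energies both carry a correction from a small network taught on similar steps at the potential's target DFT level.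

Now the transition state. Charges and Wiberg bond orders come from GFN2-xTB. We write down C4-S7 measuring 2.39 Å at the saddle point and C4-S7 measuring 1.90 Å at the product end of the path. The blind forecast of 2.40 Å for C4-S7 in the transition structure came out 0.01 Å too long. For the bonds themselves we read C4-S7 with a bond order of 0.37, C6-C4 with a bond order of 1.46 and C8-C6 with a bond order of 1.24. Which partner gives electrons? The hydroxyethanethiolate has given up electron density at the saddle point, and the substrate has taken up electron density at the transition state.

How high is this transition state? Values are gas-phase electronic energy, measured from the two partners' complex. The calculation shows a barrier that comes to 4.0 kcal/mol. The blind forecast of 10.0 kcal/mol for the barrier turned out 6.0 kcal/mol too high. Where does the step finish? Our balance for it is a -0.2 kcal/mol reaction energy between the two end minima. Only one starting conformer and arrangement of the partners was followed. The drawing leaves out a hydrogen bond from a hydroxyl hydrogen to S7, present at all three points. The saddle point lies below the separated partners.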